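How much does one group change a silyl shift when it stands on the very atom that takes up the silicon? Start with the drawing, the methoxymethyl member: `COC/[CH:2]=[CH:7]/[CH2:3][Si:5](F)(F)F>>COC[C@@H:2]([CH:7]=[CH2:3])[Si:5](F)(F)F`. Read it from left to right. Si5 carries three fluorines and sits on C3, C7 stands in the middle of the chain, and C2 carries the methoxymethyl group. Across this one step, Si5-C2 forms and Si5-C3 breaks, while C3-C7 rises to a double bond and C7-C2 drops to a single bond.

Now make the one change. The partner `Cc1ccc(/[CH:2]=[CH:7]/[CH2:3][Si:5](F)(F)F)cc1` has a 4-methylphenyl group on C2, and everything else in the molecule is identical. So where does the change sit? Directly on an atom of the reacting bonds: C2 is the carbon where the new bond to silicon forms.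

You now have two open questions. What does this swap do to the barrier? And what does it do at the transition state, bond by bond?

Take the barrier. The level is ωB97M-V/def2-TZVP//B3LYP-D3(BJ)/def2-SVP in the gas phase, the energies are given in electronic energy and a barrier is counted from the minimum at the reactant end of the path, unless something else is named. In the calculation, from the 4-methylphenyl member to the methoxymethyl member the barrier in electronic energy above the minimum at the reactant end of the path at ωB97M-V/def2-TZVP//B3LYP-D3(BJ)/def2-SVP in the gas phase goes down by 1.9 kcal/mol, from 47.5 kcal/mol to 45.6 kcal/mol.

Now look inside the two transition states. The bond orders are of Wiberg's kind, in the IAO basis, at B3LYP-D3(BJ)/def2-SVP. Which bond do you ask about next? The group stands on C2, and at C2 the bond Si5-C2 forms. How far has it come? The two members are about the same in the mean share of their change in bond order that the two forming and breaking bonds have made and the share of its change in bond order that Si5-C2 has made, all at the transition state.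

Walk along the chain to the other end, to C3, where Si5-C3 breaks. How far has this bond come? The share of its change in bond order that Si5-C3 has made at the transition state of the 4-methylphenyl member, 65%, is larger than that at the transition state of the methoxymethyl member, 58%. Now set the two silicon bonds of the 4-methylphenyl member beside each other: at the transition state of the 4-methylphenyl member, Si5-C2 is less advanced than Si5-C3.

How evenly do the bonds change in each member? The synchronicity at the transition state of the methoxymethyl member, 0.83, is larger than that at the transition state of the 4-methylphenyl member, 0.76. And where on the path does the saddle point stand? Here, the transition state is central in both members.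

Where does the step end? In the calculation, the reaction energy in electronic energy between the minima at the two ends of the path at ωB97M-V/def2-TZVP//B3LYP-D3(BJ)/def2-SVP in the gas phase for the 4-methylphenyl member, 5.3 kcal/mol, is higher than that for the methoxymethyl member, 1.2 kcal/mol.

One last look at the barriers, this time with the method that gave the geometries. The methoxymethyl member has a barrier of 44.5 kcal/mol in electronic energy above the minimum at the reactant end of the path at B3LYP-D3(BJ)/def2-SVP in the gas phase for the methoxymethyl member. The 4-methylphenyl member has a barrier of 47.2 kcal/mol in electronic energy above the minimum at the reactant end of the path at B3LYP-D3(BJ)/def2-SVP in the gas phase for the 4-methylphenyl member.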